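A nitro group and a para-methoxyphenyl group sit on the same ring carbon of the reactant, and a ring methylene stands next to that carbon: `COc1ccc([C@:2]2([N+:9](=[O:4])[O-:7])CC[CH2:5]2)cc1>>COc1ccc([C:2]2=[CH:5]CC2)cc1.[N:9](=[O:4])[OH:7]`. As drawn, from left to right, this step is a five-centre loss of nitrous acid from a nitroalkane. The reactant is a cyclobutane with four ring carbons, of which C2 and C5 are the reacting ones. Besides its two ring bonds, C2 carries the aryl group and the nitrogen N9 of the nitro group, and it bears no hydrogen. C5 is the methylene carbon joined to C2, and it carries H5 and one further hydrogen. N9 bears a formal positive charge and is bonded to O4 and O7; O7 bears the formal negative charge and has no hydrogen in the reactant. The bonds C2-N9 and H5-C5 break, and H5-O7 forms. H5 passes from C5 to O7, an oxygen of the group that leaves C2. C5-C2 rises to a double bond. The carbon product is an aryl-substituted cyclobutene, in which C2 carries the aryl group as its one substituent and C5 carries a single hydrogen. The other product is nitrous acid, in which O7 carries the former H5 and N9 and O7 have lost their formal charges. The geometries are those optimised in the gas phase, and a solvent model enters by single-point energies on them; every barrier here is an electronic energy at B3LYP-D3(BJ)/def2-SVP; a barrier is counted from the reactant at its lowest located minimum. This step's barrier is 38.8 kcal/mol in a conductor-like polarizable continuum model of acetonitrile and 39.1 kcal/mol in the SMD (solvation model based on density) continuum model of acetonitrile: a change of +0.3 kcal/mol. Among the steps counted for the class, 74 in all, the shift of the barrier has +0.4 kcal/mol as its median and +0.1 kcal/mol to +0.7 kcal/mol as the span of eight in ten; this step, itself counted, lies within that span. Turning to a further step of this class, to get the barrier in the SMD model of acetonitrile, add 0.4 kcal/mol to the one in the conductor-like model of acetonitrile, the margin being 0.3 kcal/mol (so far does the span reach from its median); the margin is on the shift alone, not on how true either model is; with 0.3 kcal/mol of margin on 0.4 kcal/mol, eight cases of ten share the sign of the shift, while its size runs from +0.1 kcal/mol to +0.7 kcal/mol. Carried out on this step, the rule gives 38.8 kcal/mol plus 0.4 kcal/mol, that is 39.2 kcal/mol, and the calculation in the SMD model of acetonitrile has 39.1 kcal/mol, so that 0.1 kcal/mol lies between the two, inside the margin; without the 0.4 kcal/mol of the rule the gap is 0.3 kcal/mol.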